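The step as drawn is `C=C/[CH:3]=[N+:9](/C)[O-:2].CO/[CH:6]=[CH:7]/C#N>>C=C[C@H:3]1[N:9](C)[O:2][C@H:6](OC)[C@H:7]1C#N`. In the first molecule, C3 carries a vinyl group and a hydrogen and is double-bonded to N9. N9 carries a methyl group and the formal positive charge, and it is joined to O2, which carries the formal negative charge. In the second molecule, C6 carries a methoxy group, C7 carries a cyano group, and a double bond joins these two carbons.

Which bonds must change? C3-C7 forms and O2-C6 forms. C3-N9 drops to a single bond, and C7-C6 drops to a single bond. The product has a ring of five atoms: C3, N9, O2, C6 and C7.

The step drawn here, read from left to right, is a 1,3-dipolar cycloaddition of a nitrone to an alkene.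

The path here runs through the exo transition state, with the cyano group as the reference group. How high is its barrier, from which point is that barrier counted, and what becomes of it at other levels and in a surrounding medium?

Unless something else is named, barriers are counted from the separated molecules and given in electronic energy, in the gas phase, at ωB97M-V/def2-TZVP//B3LYP-D3(BJ)/def2-SVP. The exo transition state has a barrier of 11.9 kcal/mol above the separated molecules, in electronic energy at ωB97M-V/def2-TZVP//B3LYP-D3(BJ)/def2-SVP in the gas phase.

Is there another place to start the count? The two partners also form a complex, and this minimum at the reactant end of the path is a starting point of its own. Counted from there, the same saddle point has a barrier of 20.6 kcal/mol above the complex of the two partners, in electronic energy at ωB97M-V/def2-TZVP//B3LYP-D3(BJ)/def2-SVP in the gas phase.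

How far apart do the two zeros lie? Counted from the complex of the two partners the barrier in electronic energy at B3LYP-D3(BJ)/def2-SVP in the gas phase is 10.6 kcal/mol higher than counted from the separated molecules. Keep basis-set superposition in mind: with a double-zeta basis, partners that sit close use each other's basis functions, so the complex and the saddle point both come out a few kcal/mol too low relative to the separated molecules.

What do other levels give on the same geometries? With the saddle point and the minima on both sides kept as optimised at B3LYP-D3(BJ)/def2-SVP, the barrier in electronic energy above the separated molecules in the gas phase comes to 9.0 kcal/mol at B3LYP-D3(BJ)/def2-SVP, 14.9 kcal/mol at B3LYP-D3(BJ)/def2-TZVP, 7.5 kcal/mol at PBE0-D3(BJ)/def2-SVP and 11.9 kcal/mol at ωB97M-V/def2-TZVP.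

How far does the barrier move from the level of the geometry itself? With B3LYP-D3(BJ)/def2-SVP as the reference, B3LYP-D3(BJ)/def2-TZVP//B3LYP-D3(BJ)/def2-SVP gives a barrier, counted from the separated molecules, that is 5.9 kcal/mol higher, in electronic energy in the gas phase. Next, with B3LYP-D3(BJ)/def2-SVP as the reference, PBE0-D3(BJ)/def2-SVP//B3LYP-D3(BJ)/def2-SVP gives a barrier, counted from the separated molecules, that is 1.5 kcal/mol lower, in electronic energy in the gas phase.

What does a surrounding continuum do to the barrier? At B3LYP-D3(BJ)/def2-SVP, in electronic energy, a conductor-like polarizable continuum model of acetonitrile in place of the gas phase raises the barrier, counted from the separated molecules, by 3.9 kcal/mol, and at B3LYP-D3(BJ)/def2-SVP, in electronic energy, the SMD (solvation model based on density) continuum model of acetonitrile in place of the gas phase raises the barrier, counted from the separated molecules, by 3.1 kcal/mol. For the second solvent, at B3LYP-D3(BJ)/def2-SVP, in electronic energy, a conductor-like polarizable continuum model of toluene in place of the gas phase raises the barrier, counted from the separated molecules, by 2.1 kcal/mol, and at B3LYP-D3(BJ)/def2-SVP, in electronic energy, the SMD (solvation model based on density) continuum model of toluene in place of the gas phase raises the barrier, counted from the separated molecules, by 2.2 kcal/mol.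

Where does the step lead once the ring has closed?

The step ends with a -8.8 kcal/mol reaction energy between the minima at the two ends of the path, in electronic energy at B3LYP-D3(BJ)/def2-SVP in the gas phase. The calculation also gives a -18.9 kcal/mol reaction energy between the minima at the two ends of the path, in electronic energy at ωB97M-V/def2-TZVP//B3LYP-D3(BJ)/def2-SVP in the gas phase.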